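The hydroxymethyl member: `COC(=O)[N-:6][N+:1](C)=[CH2:9].OC[C:3]#[CH:4]>>COC(=O)[N:6]1[N:1](C)[CH2:9][CH:4]=[C:3]1CO`. The methyl member: `COC(=O)[N-:6][N+:1](C)=[CH2:9].C[C:3]#[CH:4]>>COC(=O)[N:6]1[N:1](C)[CH2:9][CH:4]=[C:3]1C`.

The pair shown is made of two reactions of a single class: each time, from left to right as drawn, a 1,3-dipolar cycloaddition of an azomethine imine to an alkyne.

In both members the left-hand side holds the same azomethine imine beside a terminal alkyne. In that azomethine imine, N1 carries a methyl group and a formal positive charge and is doubly bonded to the methylene carbon C9; N6, bonded to N1, carries a formal negative charge and the methyl ester group. The alkyne has its triple bond between C3 and C4. The right-hand side of each reaction is one neutral molecule with a five-membered ring. Two bonds form, C9-C4 and N6-C3, and they close the ring, whose atoms run N6, N1, C9, C4, C3. C9-N1 drops to a single bond, and C4-C3, a triple bond on the left-hand side, is a double bond on the right-hand side; both formal charges are gone. The one group that is changed is the group on C3: hydroxymethyl in the hydroxymethyl member, methyl in the methyl member. On the left-hand side it stands on the alkyne carbon C3, an atom whose bonds change; on the right-hand side it stands on that same atom, now the ring carbon bonded to N6 and doubly bonded to C4. The oxygen of the hydroxymethyl group stands one carbon away from C3.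

What is compared throughout is the reaction energy at B3LYP-D3(BJ)/def2-SVP in the gas phase; right-hand side less left-hand side, taken between the separate, relaxed molecules of the two sides: that is either member's reaction energy; the same structures, optimised at B3LYP-D3(BJ)/def2-SVP, are used for both kinds of energy, and the harmonic frequencies come from that level; lower means more negative or less positive, and a lower member is named only where the two differ by more than 1.0 kcal/mol; zero-point correction means adding, for each molecule, the energy that its harmonic vibrations keep at absolute zero.

Taken in electronic energy, the reaction energy is -75.2 kcal/mol in the hydroxymethyl member's case and -67.7 kcal/mol in the methyl member's, so that the hydroxymethyl member lies 7.5 kcal/mol lower.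

For the reaction energy in the zero-point-corrected energy the calculation returns -70.0 kcal/mol for the hydroxymethyl member and -63.0 kcal/mol for the methyl member, so that the hydroxymethyl member lies 7.0 kcal/mol lower.

Run the methyl member's reaction forwards and the hydroxymethyl member's backwards, on paper: the energy of that exchange is the methyl member's reaction energy less the hydroxymethyl member's.

The step from electronic energy to the zero-point-corrected energy changes the reaction energy of the hydroxymethyl member by +5.2 kcal/mol and that of the methyl member by +4.7 kcal/mol; the difference was +7.5 kcal/mol and becomes +7.0 kcal/mol: a change of 0.5 kcal/mol.

The count for this class covers 263 pairs built from 257 reactions: the median shift of a reaction energy is 4.4 kcal/mol in size, the median change of a difference 0.1 kcal/mol; eight in ten differences change by 0.3 kcal/mol or less; 197 pairs can be ranked in electronic energy, and in the zero-point-corrected energy the ranking is unchanged in 194, reversed in none and lost, as too close, in 3; the pairs counted for the class include this pair.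

In the case of one more pair from this class, estimate the difference in the zero-point-corrected energy by the one in electronic energy; eight times out of ten the two lie within 0.3 kcal/mol; the ranking is kept in 194 of 197 ranked pairs; a difference changes by 0.1 kcal/mol in the median, a reaction energy on its own shifts by 4.4 kcal/mol: at least twice as much; the counts compare one setting with the other and give no verdict on the harmonic treatment.

This pair: a change of 0.5 kcal/mol in the difference, outside the 0.3 kcal/mol that covers eight pairs in ten; and the hydroxymethyl member keeps the lower reaction energy from electronic energy to the zero-point-corrected energy.

How often such an estimate holds was counted on some computed cases of the class; for further cases it may hold less often.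

With the geometries unchanged, a better level, ωB97M-V/def2-TZVP, gives electronic reaction energies of -72.1 kcal/mol for the hydroxymethyl member and -66.3 kcal/mol for the methyl member.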